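`C[C:7]1=[C:9](C2CC2)[O:2][C:1](=[O:4])[C:5]1=[O:10]`

We start with what is on the board. The reactant is a five-membered ring. C1 carries the carbonyl oxygen O4 and is bonded to the ring oxygen O2 and to C5. C5 carries a second carbonyl oxygen, O10, and is bonded to C7, which bears a methyl group. C7 is double-bonded to C9, and C9 bears the cyclopropyl group and is bonded to O2.

Here is the step as we draw it: `C[C:7]1=[C:9](C2CC2)[O:2][C:1](=[O:4])[C:5]1=[O:10]>>C[C:7]([C:9](C1CC1)=[O:2])=[C:5]=[O:10].[C-:1]#[O+:4]`.

The step drawn here, read from left to right, is a loss of carbon monoxide from a furan-2,3-dione to an alpha-oxoketene.

Let us read the arrow. C1 departs with O4 as carbon monoxide, so O2-C1 and C1-C5 break. In the same step, O2-C9 rises to a double bond, C7-C9 drops to a single bond and C5-C7 rises to a double bond.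

How high should that climb be? The forecaster reasoned that two sigma bonds had to break while the pi system reorganized. It reasoned that conjugation in the emerging ketene and ketone should lower the cost, with the methyl and cyclopropyl groups helping. Opening the ring should give some relief as well, the forecaster argued.

And where should the step end? The forecaster reasoned that the balance was two sigma bonds lost against one extra pi bond in carbon monoxide plus the cumulated ketene. It judged that alpha-oxoketenes were not especially stable, and it expected the step to end uphill in electronic energy.

Let us fix our convention. What follows is electronic energy at ωB97M-V/def2-TZVP on geometries from B3LYP-D3(BJ)/def2-SVP in the gas phase wherever nothing else is named, with each barrier counted from the reactant at its lowest located minimum.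

The climb comes out as a 30.7 kcal/mol barrier in electronic energy above the reactant at its lowest located minimum at ωB97M-V/def2-TZVP//B3LYP-D3(BJ)/def2-SVP in the gas phase. On the height of the climb, the blind forecast of 31.0 kcal/mol for the barrier in electronic energy above the reactant at its lowest located minimum at ωB97M-V/def2-TZVP//B3LYP-D3(BJ)/def2-SVP in the gas phase came out 0.3 kcal/mol too high, which counts as a hit.

From where else can we count? Counted from the minimum at the reactant end of the path, we have a 30.5 kcal/mol barrier in electronic energy above the minimum at the reactant end of the path at ωB97M-V/def2-TZVP//B3LYP-D3(BJ)/def2-SVP in the gas phase.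

Now we keep the geometries and change the method. On the geometries optimised at B3LYP-D3(BJ)/def2-SVP, the saddle point's and those of the minima on both sides, the barrier in electronic energy above the reactant at its lowest located minimum in the gas phase comes to 31.6 kcal/mol at B3LYP-D3(BJ)/def2-SVP, 28.2 kcal/mol at B3LYP-D3(BJ)/def2-TZVP, 30.5 kcal/mol at M06-2X/6-311+G(d,p), 31.6 kcal/mol at M06-2X/def2-TZVP and 30.7 kcal/mol at ωB97M-V/def2-TZVP.

Staying with one functional, set against B3LYP-D3(BJ)/def2-SVP, B3LYP-D3(BJ)/def2-TZVP//B3LYP-D3(BJ)/def2-SVP lowers the barrier, counted from the reactant at its lowest located minimum, by 3.4 kcal/mol, both in electronic energy in the gas phase. Change the functional as well and set against B3LYP-D3(BJ)/def2-SVP, M06-2X/6-311+G(d,p)//B3LYP-D3(BJ)/def2-SVP lowers the barrier, counted from the reactant at its lowest located minimum, by 1.1 kcal/mol, both in electronic energy in the gas phase. For the last of the three, set against B3LYP-D3(BJ)/def2-SVP, M06-2X/def2-TZVP//B3LYP-D3(BJ)/def2-SVP moves the barrier, counted from the reactant at its lowest located minimum, by 0.1 kcal/mol, which counts as about the same, both in electronic energy in the gas phase.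

Finally we surround the molecule with a continuum. Going from the gas phase to a conductor-like polarizable continuum model of toluene at B3LYP-D3(BJ)/def2-SVP, in electronic energy, raises the barrier, counted from the reactant at its lowest located minimum, by 2.0 kcal/mol, and going from the gas phase to the SMD (solvation model based on density) continuum model of toluene at B3LYP-D3(BJ)/def2-SVP, in electronic energy, raises the barrier, counted from the reactant at its lowest located minimum, by 3.2 kcal/mol. We then swap the medium. Going from the gas phase to a conductor-like polarizable continuum model of acetonitrile at B3LYP-D3(BJ)/def2-SVP, in electronic energy, raises the barrier, counted from the reactant at its lowest located minimum, by 3.8 kcal/mol, and going from the gas phase to the SMD (solvation model based on density) continuum model of acetonitrile at B3LYP-D3(BJ)/def2-SVP, in electronic energy, raises the barrier, counted from the reactant at its lowest located minimum, by 5.1 kcal/mol.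

That leaves the far end of the step. The path ends with a reaction energy of 14.9 kcal/mol in electronic energy between the minima at the two ends of the path at ωB97M-V/def2-TZVP//B3LYP-D3(BJ)/def2-SVP in the gas phase. We also write down a reaction energy of 21.7 kcal/mol in electronic energy between the minima at the two ends of the path at B3LYP-D3(BJ)/def2-SVP in the gas phase. The two sides give a reaction energy of 15.4 kcal/mol in electronic energy between the separate, relaxed molecules of the two sides at ωB97M-V/def2-TZVP//B3LYP-D3(BJ)/def2-SVP in the gas phase. The blind forecast of 7.0 kcal/mol for the reaction energy in electronic energy between the separate, relaxed molecules of the two sides at ωB97M-V/def2-TZVP//B3LYP-D3(BJ)/def2-SVP in the gas phase came out 8.4 kcal/mol too low.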